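In `[H]/N=C(/N)[N@@H+:1]([O-:6])[CH:7]=C>>[H]/N=C(/N)[NH:1][O:6][CH:7]=C`, the bond C7-O6 has to be made and the bond N1-C7 has to be broken. The class of this step gathers steps that start from one molecule, drawn from a public data set and recomputed alike, in each of which, as here, a carbon-oxygen bond forms and a carbon-nitrogen bond breaks. In the steps of one class the same bonds change and the same ones share an atom; the members have at most 10 non-hydrogen atoms. The reactant `[H]/N=C(/N)[N@@H+:1]([O-:6])[CH:7]=C` is a neutral molecule with formal charges of opposite sign on two adjacent atoms: N1 bears the positive charge and O6, bonded to N1 alone, bears the negative one. N1 has four neighbours: O6, one hydrogen, the vinyl carbon C7 and the carbon of a guanidine unit. That guanidine carbon bears, besides N1, an imine nitrogen with its hydrogen and an amino group. C7 is the inner carbon of the vinyl group: it bears one hydrogen and is doubly bonded to a terminal methylene carbon. The two changing bonds share C7, and the other ends of these bonds, N1 and O6, are bonded to each other. The reacting atoms are therefore N1, O6 and C7. In the product `[H]/N=C(/N)[NH:1][O:6][CH:7]=C`, the vinyl group stands on oxygen: O6 is an uncharged oxygen linking N1 and C7, and N1, also uncharged, has three neighbours, namely O6, its hydrogen and the guanidine carbon. Gas phase, electronic energies, barriers from the minimum at the reactant end of the path; the geometries come from B3LYP-D3(BJ)/def2-SVP. +1.6 kcal/mol: by so much this step's barrier moves from B3LYP-D3(BJ)/def2-SVP, 33.0 kcal/mol, to ωB97M-V/def2-TZVP, 34.6 kcal/mol. The class's own record, 145 steps computed alike: a median move of +0.6 kcal/mol, eight of ten from -2.4 kcal/mol to +2.8 kcal/mol: this step lies inside that span. Here the allowance outweighs the class's median move, +0.6 kcal/mol; the barrier at ωB97M-V/def2-TZVP of a next step computed alike is estimated by its barrier at B3LYP-D3(BJ)/def2-SVP with the class's median added, give or take 3.0 kcal/mol: of the steps counted, eight of ten or more bear that out. Left as it stands, this step's 33.0 kcal/mol at B3LYP-D3(BJ)/def2-SVP lies 1.6 kcal/mol from its barrier at ωB97M-V/def2-TZVP; once the median is added the distance is 1.0 kcal/mol (the sum: 33.6 kcal/mol): within the allowance. This step is itself among the 145 steps counted.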